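Student: If I look only at these two molecules, how high a barrier and what kind of transition state should I picture for this step?

On seeing the structures, the forecaster thought of a single bimolecular event in which four atoms trade partners around a small ring. Let me set the scene, and then follow that reasoning. The reaction is `C[C:8](N)=[O:1].C[CH2:3][N:6]=O>>C[C:8](N)([O:1][CH2:3]C)[N:6]=O`, and partner A is `C[C:8](N)=[O:1]`, which bears O1 and C8, and partner B is `C[CH2:3][N:6]=O`, which bears C3 and N6. Reading the drawn structures, N6-C8 forms and C3-O1 forms, C3-N6 breaks, and C8-O1 drops to a single bond. The ethyl group therefore moves from nitrogen to oxygen, while the nitroso nitrogen ends up on the former carbonyl carbon. The reacting atoms O1, C3, N6 and C8 make up a ring of four atoms at the transition state.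

The forecaster reasoned that handing a saturated carbon across so small a ring should be costly. It reasoned that C3 would have to hold two partial bonds at a sharp angle, where a backside displacement would want them in line. Orbital overlap around the ring was expected to be poor. The forecaster argued that the amide would also give up the conjugation of its amino nitrogen once C8 became tetrahedral, and that the nitroso group would offer nothing in return. The forecaster concluded that the barrier should lie above that of any catalysed or multi-step route. The forecaster assumed that the step would cost energy overall, since a strong pi bond would be exchanged for ordinary single bonds. The forecaster inferred that the transition state should look like the product. The bond from C3 to nitrogen was expected to be stretched a good way, and the new bond from C3 to oxygen was expected to be already fairly developed.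

Now to the calculation, starting with geometry. The bond that has to let go of the ethyl group begins with a C3-N6 distance of 1.48 Å at the reactant end of the path, and the optimised saddle point shows a C3-N6 distance of 2.18 Å at the transition state. On this breaking bond, the forecast of 2.05 Å for C3-N6 was 0.13 Å too short, which counts as a hit. The oxygen side of the same carbon comes next: the computed structure has a C3-O1 distance of 2.06 Å, on the way to a C3-O1 distance of 1.43 Å at the product end of the path. The blind forecast of 2.00 Å for C3-O1 at the transition state was 0.06 Å too short, which counts as a hit. The remaining new bond shows an N6-C8 distance of 1.70 Å. The saddle point carries a single imaginary frequency of 571i cm-1, and of the stretching of the three forming and breaking bonds in the imaginary mode, C3-O1 makes up 50%.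

Distances tell only part of how far each bond has come, and for the rest we need bond orders. A word on conventions: charges are IAO charges and bond orders are Wiberg bond orders in the IAO basis, at B3LYP-D3(BJ)/def2-SVP. In these terms, N6-C8 stands at 72% of its change in bond order at the transition state, and C3-N6 stands at 65% of its change in bond order. For the bond to oxygen, C3-O1 stands at 41% of its change in bond order. As for the sequence, along the path C3-O1 lags behind N6-C8. The whole event has a synchronicity of 0.85 at the transition state, and the path runs in one stage. You may also ask where the electrons go between the two molecules: partner A has taken up 0.14 e of charge at the transition state. Pooling the bonds, on average the three forming and breaking bonds stand at 60% of their change in bond order at the transition state. Concerning the place of the saddle point between the two ends, the blind forecast that the transition state would be late does not hold: the transition state is central.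

That leaves the height of the climb, which was the first part of your question. Here, energies are given in electronic energy at ωB97M-V/def2-TZVP//B3LYP-D3(BJ)/def2-SVP in the gas phase, unless something else is named, and a barrier is counted from the separated molecules. The calculation finds a 66.8 kcal/mol barrier in electronic energy above the separated molecules at ωB97M-V/def2-TZVP//B3LYP-D3(BJ)/def2-SVP in the gas phase. Against that number, the blind forecast of 52.0 kcal/mol for the barrier in electronic energy above the separated molecules at ωB97M-V/def2-TZVP//B3LYP-D3(BJ)/def2-SVP in the gas phase was 14.8 kcal/mol too low.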